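The bonds that have to be made and broken carry the atom labels of the reaction as drawn, `COc1ccc([C:5]2=[C:2](C)[CH2:3][N:7]=[N:8][CH2:1]2)cc1>>COc1ccc([C:5]([C:2](C)=[CH2:3])=[CH2:1])cc1.[N:7]#[N:8]`. As drawn, from left to right, this step is a retro-Diels-Alder loss of dinitrogen from a 3,6-dihydropyridazine to a diene. Two bonds break, C3-N7 and C1-N8, and these are the two links that join the nitrogen pair to the carbon framework. Every other change is a change of order between atoms that are already bonded to each other.

The reactant is a single molecule with one six-membered heterocyclic ring, which runs from C5 through C2, C3, N7, N8 and C1 back to C5. This ring holds two double bonds as drawn: one between C5 and C2, the other between N7 and N8. C3 and C1 are ring methylene carbons with two hydrogens each. C3 stands between C2 and N7, and C1 stands between C5 and N8. N7 and N8 bear no substituent. The two carbon halves of the ring differ in what they carry: C2 bears a methyl group, and C5 bears an aryl ring with a methoxy group para to the point of attachment. None of the bonds of the aryl ring or the methoxy group is among those that change, and every hydrogen stays on the atom that bears it in the reactant.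

N8-N7 rises to a triple bond, and that pair of atoms is the dinitrogen product. C3-C2 and C5-C1 each rise to a double bond, and C2-C5 drops to a single bond. The other product is thus an open-chain diene, with C3 and C1 as its methylene ends, the methyl group still on C2 and the aryl group still on C5.

Both barriers count from the reactant at its lowest located minimum, at B3LYP-D3(BJ)/def2-SVP in the gas phase, with geometries and harmonic frequencies of that level; in this class one molecule passes through the saddle point. Vibrations keep half a quantum each even at absolute zero: the zero-point energy; its change on the way to the saddle point goes into the barrier. 12.0 kcal/mol in electronic energy, 10.2 kcal/mol with zero-point energy: a correction of -1.8 kcal/mol. Over 337 counted reactions of the class: a median of -1.8 kcal/mol, -2.0 kcal/mol to -1.6 kcal/mol for four in five. A margin of 0.2 kcal/mol around the electronic barrier less 1.8 kcal/mol took in at least four in five of these reactions: keep it for a further reaction. Here: 12.0 kcal/mol less 1.8 kcal/mol leaves 10.2 kcal/mol, against 10.2 kcal/mol computed: 0.0 kcal/mol apart, inside the margin.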